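`COC(=O)O[C:2](=[CH2:6])[CH2:1][O:9][C:3]#[N:4]`

The question: what does exchanging the group on C2 of the reaction `COC(=O)O[C:2](=[CH2:6])[CH2:1][O:9][C:3]#[N:4]>>COC(=O)O[C:2]([CH2:6][N:4]=[C:3]=[O:9])=[CH2:1]` do to its barrier and its transition state, when methoxycarbonyloxy gives way to trimethylsilyl?

As drawn, C2 carries the varied group, a double bond to C6 and a single bond to C1. C1 bears O9, and O9 carries the cyano carbon C3, whose nitrogen is N4. The methoxycarbonyloxy member has an oxygen on C2. In the other member, `[CH2:6]=[C:2]([CH2:1][O:9][C:3]#[N:4])[Si](C)(C)C`, silicon stands on C2. N4-C6 forms and O9-C1 breaks. C2-C6 drops to a single bond, C3-N4 drops to a double bond, C1-C2 rises to a double bond and C3-O9 rises to a double bond. The varied group therefore stands on the carbon between C1 and C6, the two atoms at which a bond is made or lost.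

From the structures, the forecaster pictured a polarized transition state with a cation-like allyl part. It reasoned that the cyanate part would carry partial negative charge. It expected the positive character to spread over C1 and C6. The forecaster argued that silicon would donate into the adjacent pi system and mildly stabilize this transition state. The forecaster thought that the carbonyl would partly tie up the lone pair of the carbonate oxygen. The forecaster judged that this oxygen would be inductively withdrawing and would mildly destabilize the transition state. The forecaster concluded that the trimethylsilyl member should have the lower barrier, and it guessed a size for the gap.

What follows is electronic energy at ωB97M-V/def2-TZVP on geometries from B3LYP-D3(BJ)/def2-SVP in the gas phase wherever nothing else is named, with each barrier counted from the reactant at its lowest located minimum. The blind forecast that the trimethylsilyl member would have the lower barrier holds: the barrier in electronic energy above the reactant at its lowest located minimum at ωB97M-V/def2-TZVP//B3LYP-D3(BJ)/def2-SVP in the gas phase for the trimethylsilyl member, 19.3 kcal/mol, is lower than that for the methoxycarbonyloxy member, 22.0 kcal/mol. On the size of the gap, the blind forecast of 2.5 kcal/mol for the gap by which the trimethylsilyl member would lie below the other, both barriers taken in electronic energy above the reactant at its lowest located minimum at ωB97M-V/def2-TZVP//B3LYP-D3(BJ)/def2-SVP in the gas phase, came out 0.2 kcal/mol too small, which counts as a hit. In the calculation, the barrier in electronic energy above the reactant at its lowest located minimum at ωB97M-V/def2-TZVP//B3LYP-D3(BJ)/def2-SVP in the gas phase of the trimethylsilyl member lies 2.7 kcal/mol below that of the methoxycarbonyloxy member. Beside this stands a second pair of barriers, in which the barrier in electronic energy above the reactant at its lowest located minimum at B3LYP-D3(BJ)/def2-SVP in the gas phase for the trimethylsilyl member, 15.2 kcal/mol, is lower than that for the methoxycarbonyloxy member, 18.9 kcal/mol.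

The two saddle points come next. The charges are IAO charges and the bond orders are of Wiberg's kind, in the IAO basis, at B3LYP-D3(BJ)/def2-SVP. The opening question concerns the bond that closes at C6. N4-C6 at the transition state of the trimethylsilyl member, 2.42 Å, is longer than that bond at the transition state of the methoxycarbonyloxy member, 2.38 Å. Then comes the bond that opens at C1, along with the charges on N4 and O9. The two members are about the same in the O9-C1 distance, the charge on N4 and the charge on O9, all at the transition state.

How evenly do the two bonds change in each member? O9-C1 is further along than N4-C6 at the transition state of the methoxycarbonyloxy member, and at the transition state of the trimethylsilyl member, O9-C1 is further along than N4-C6. Where on the path does each saddle point lie? The transition state is early in both members. Where the step ends is the next point. The reaction energy in electronic energy between the reactant and the product, each at its lowest located minimum at ωB97M-V/def2-TZVP//B3LYP-D3(BJ)/def2-SVP in the gas phase for the trimethylsilyl member, -25.5 kcal/mol, is higher than that for the methoxycarbonyloxy member, -27.6 kcal/mol.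

Two carbons remain, C1 and C6, one at each end of the allyl unit. The charge on C1 at the transition state of the methoxycarbonyloxy member, -0.13 e, is more negative than that at the transition state of the trimethylsilyl member, -0.09 e. At the other end, the charge on C6 at the transition state of the trimethylsilyl member, -0.13 e, is more positive than that at the transition state of the methoxycarbonyloxy member, -0.17 e.

Does the charge on C6 at the transition state go along with the barrier?

In this pair the lower barrier in electronic energy above the reactant at its lowest located minimum at ωB97M-V/def2-TZVP//B3LYP-D3(BJ)/def2-SVP in the gas phase goes with the less negative charge on C6 at the transition state.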